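On seeing the structures, the forecaster thought of a cycloaddition in which a three-atom unit adds across a carbon-carbon double bond. The drawn structures allow that much to be read directly. Partner A is `[CH2-:6]/[N+:9](C)=[CH:2]\C#N`, which bears C2, C6 and N9, and partner B is `[CH2:3]=[CH:7][Se]C`, which bears C3 and C7. In partner A the nitrogen N9 carries a methyl group and a formal positive charge, C6 is a methylene end with a formal negative charge, and C2 bears the cyano group. In partner B the methylseleno group stands on C7, and C3 is the unsubstituted end of the double bond. In the product, `C[Se][C@H:7]1[CH2:3][C@H:2](C#N)[N:9](C)[CH2:6]1`, C2-C3 and C6-C7 are new bonds, and a five-membered ring containing one nitrogen results.

The forecaster reasoned that the two ends of partner A differ. It thought that the methylene end would carry the greater share of negative charge and act as the nucleophilic terminus, while the cyano group should draw density away from the other end. The forecaster argued that selenium would push density toward the remote alkene carbon, so that this carbon should reach toward the cyano-bearing end. It expected that pairing to be the tighter of the two contacts at the saddle point, and it expected the contact at the selenium-bearing carbon to remain the longer one. On the barrier, the forecaster reasoned that the cyano group would stabilise partner A and should make the climb steeper than for an unstabilised analogue. It thought that partner B would be only mildly polarised, so that the intrinsic reactivity of partner A should carry the reaction. The forecaster assumed that counting from the complex of the two partners would leave the cost of association already paid. Two sigma bonds were expected to replace one pi bond and a delocalised unit, so the forecaster judged that the reaction should release much free energy and that the saddle point would come early.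

The geometry comes first among the computed results. The optimised saddle point, of endo shape, has a C2-C3 distance of 2.42 Å at the transition state. For this contact, the forecast of 2.20 Å for C2-C3 is 0.22 Å shorter than the calculated value. The other new bond appears in the same structure with a C6-C7 distance of 2.36 Å. The forecast of 2.55 Å for C6-C7 is 0.19 Å longer than the calculated value. Set side by side, C2-C3 at the transition state, 2.42 Å, is longer than C6-C7, 2.36 Å. The forecast that C2-C3 would be the tighter of the two contacts does not hold. The structure carries a single imaginary frequency of 333i cm-1, and the path runs in one stage.

How far have the bonds come at that point? A convention is needed here: by bond order is meant the Wiberg bond order in the IAO basis, by charge the IAO charge, at B3LYP-D3(BJ)/def2-SVP. In the calculation, C2-C3 stands at 26% of its change in bond order at the transition state, and C6-C7 stands at 28% of its change in bond order. The double bond of partner B appears as C3-C7 with a bond order of 1.63. Regarding the position of the saddle point along the path, the blind forecast that the transition state would be early holds: the saddle point is early.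

The energies remain, and their convention is stated once: energies are given in free energy (low modes after Grimme, 1 M) at M06-2X/def2-TZVP//B3LYP-D3(BJ)/def2-SVP in the gas phase, unless something else is named, and a barrier is counted from the complex of the two partners. Between the two ends the path spans a -44.2 kcal/mol reaction energy in free energy (low modes after Grimme, 1 M) between the minima at the two ends of the path at M06-2X/def2-TZVP//B3LYP-D3(BJ)/def2-SVP in the gas phase. The climb to the saddle point is found as a barrier in free energy (low modes after Grimme, 1 M) above the complex of the two partners at M06-2X/def2-TZVP//B3LYP-D3(BJ)/def2-SVP in the gas phase that comes to 8.3 kcal/mol. As to that height, the blind forecast of 15.5 kcal/mol for the barrier in free energy (low modes after Grimme, 1 M) above the complex of the two partners at M06-2X/def2-TZVP//B3LYP-D3(BJ)/def2-SVP in the gas phase lies 7.2 kcal/mol over the calculated value.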